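The groups at the reacting atoms can be read straight off the drawing: `[CH:9]#[N+:7][NH-:6].CC[N:3]=[C:5](C)C>>CC[N:3]1[CH:9]=[N:7][NH:6][C:5]1(C)C`. In the nitrile imine `[CH:9]#[N+:7][NH-:6]`, C9 and N6 each carry one hydrogen, with a positive charge drawn on N7 and a negative charge on N6. In the imine `CC[N:3]=[C:5](C)C`, N3 carries an ethyl group and C5 carries two methyl groups. The step drawn here, read from left to right, is a 1,3-dipolar cycloaddition of a nitrile imine to an imine. The product `CC[N:3]1[CH:9]=[N:7][NH:6][C:5]1(C)C` is one molecule holding a ring of five atoms. Two bonds are new on the product side: C9-N3 joins the carbon end of the nitrile imine to the imine nitrogen, and N6-C5 joins the nitrogen end of the nitrile imine to the imine carbon. No pair of bonded atoms comes apart. C9-N7, drawn triple on the reactant side, is a double bond in the product. N3-C5 drops to a single bond. Both formal charges are gone from the drawing: N7 and N6 are neutral in the product.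

Each reaction energy is the difference between the separate, relaxed molecules of the two sides: what the product side has, less what the reactant side has; the level is B3LYP-D3(BJ)/def2-SVP in the gas phase, for geometries and harmonic frequencies too; throughout this class two molecules become one; 298.15 K, every species an ideal gas at 1 atm. A correction of +19.7 kcal/mol leads from this step's reaction energy of -59.1 kcal/mol in electronic energy to -39.4 kcal/mol in free energy. Two molecules end as one, so free motion has turned into vibration: the entropy term alone comes to +15.0 kcal/mol; zero-point energy and thermal enthalpy make up the other +4.7 kcal/mol of the correction. Class aside, over 22,021 computed steps in which two molecules become one, none larger than 28 non-hydrogen atoms, the median of the corrections is +18.1 kcal/mol and four in five fall between +16.1 kcal/mol and +19.7 kcal/mol; for a step whose class is not counted, that gives: electronic reaction energy plus 18.1 kcal/mol, margin 2.0 kcal/mol. The margin is too narrow for some kinds of joining, though, whose correction is only about 15 kcal/mol. The 49 steps counted for this class have their median correction at +19.2 kcal/mol, and four in five of the corrections lie between +18.1 kcal/mol and +20.5 kcal/mol; the step told here stands inside that range. On a further step of the class the estimate of the reaction energy in free energy is its electronic reaction energy plus 19.2 kcal/mol, give or take 1.3 kcal/mol (how far that range reaches from its median); what the margin covers is the correction's spread, not the error of a reaction energy. For this step the count of molecules alone leads to -41.0 kcal/mol, the calculation to -39.4 kcal/mol: a gap of 1.6 kcal/mol, inside the count's margin of 2.0 kcal/mol. Worked with the class's median, -59.1 kcal/mol plus 19.2 kcal/mol comes to -39.9 kcal/mol, 0.5 kcal/mol from the computed -39.4 kcal/mol, inside the class's margin of 1.3 kcal/mol; on this step the class's rule is the closer of the two.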